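Which bonds change in `Clc1ccccc1[C:4]([O:6][CH2:3][CH:5]=[CH2:7])=[CH2:2]>>Clc1ccccc1[C:4](=[O:6])[CH2:2][CH2:7][CH:5]=[CH2:3]`, and what can be said of the barrier of this step?

C2-C7 has to be made and O6-C3 has to be broken. As drawn, from left to right, this step is a Claisen-type [3,3]-sigmatropic rearrangement of an allyl vinyl or allyl aryl ether, sulfide or amine. Start with the reactant, which is an ether: O6 links two carbon fragments. On one side stands C3, a methylene carbon that carries C5, and C5 is double-bonded to the methylene end C7. On the other side stands C4, which is double-bonded to the methylene end C2 and carries a benzene ring with a chlorine on the ring carbon next to the point of attachment. Now read across to the product, which is a ketone. C4-O6 rises to a double bond, and C2-C4 drops to a single bond. C3-C5 rises to a double bond, and C5-C7 drops to a single bond. The carbonyl carbon C4 carries the benzene ring and C2, and from C2 a chain runs through C7 and C5 to the methylene end C3.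

The barriers told here are electronic energies, all at B3LYP-D3(BJ)/def2-SVP; no structure was relaxed in a solvent model: each such model acts on the gas-phase geometries as they are; every barrier is taken from the reactant at its lowest located minimum. The barrier of this step is 24.1 kcal/mol in the gas phase, 23.9 kcal/mol in a conductor-like polarizable continuum model of toluene; that makes a shift of -0.2 kcal/mol. In the class as counted, 2,229 steps, eight of ten shifts lie from -1.1 kcal/mol to -0.1 kcal/mol, around a median of -0.6 kcal/mol; this step belongs to those counted and lies within that span. Where a further step of this class comes in, its barrier in the gas phase less 0.6 kcal/mol stands for the one in the conductor-like model of toluene, in most cases within 0.5 kcal/mol, the farthest that the span runs from its median; the margin is as wide as the shift scatters in the class and says nothing of a model's accuracy; at 0.5 kcal/mol the margin is over half of the median's 0.6 kcal/mol: the rule says which way the barrier shifts rather than how far. Worked through for this step, 24.1 kcal/mol less 0.6 kcal/mol equals 23.5 kcal/mol; the calculation in the conductor-like model of toluene gives 23.9 kcal/mol, and that leaves 0.4 kcal/mol, inside the margin; the barrier in the gas phase, left as it is, lies 0.2 kcal/mol from the value computed in the conductor-like model of toluene: nearer than the rule's estimate.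

How often such an estimate holds was counted on some computed cases of the class; for further cases it may hold less often.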